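Which bonds change in the step `C[S@@:5](=[O:6])[CH2:2][CH2:8]c1cccc(C#N)c1>>C[S:5][OH:6].N#Cc1cccc([CH:8]=[CH2:2])c1`, how does it stand within its class, and what margin belongs to a further step of that class?

The step drawn here, read from left to right, is a sulfoxide syn elimination.

H8-O6 forms, while H8-C8 and C2-S5 break. H8 passes from C8 to O6. C8-C2 rises to a double bond.

The reactant is a sulfoxide. S5 bears a methyl group, O6 and C2, and it is drawn as a stereocentre. O6 is drawn double-bonded to S5 and has no hydrogen on this side. C2 is a methylene carbon bonded to S5 and to C8. C8 is a second methylene carbon: it holds H8, one further hydrogen and a benzene ring, and that ring has a cyano group meta to C8.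

Two molecules stand on the product side. One is methanesulfenic acid, in which S5 holds the methyl group and a single bond to O6, and O6 holds the former H8; S5 has no stereo mark there. The other is the styrene built on that same ring: C8 is the vinyl carbon on the ring, with one hydrogen, and C2 is the terminal methylene carbon.

Electronic energies in the gas phase are used throughout; both levels are run on one set of geometries, from B3LYP-D3(BJ)/def2-SVP; reaction energies are differences between the separate, relaxed molecules of the two sides. For this step the calculation gives a reaction energy of 11.4 kcal/mol at B3LYP-D3(BJ)/def2-SVP and of 17.1 kcal/mol at B3LYP-D3(BJ)/def2-TZVP: a shift of +5.7 kcal/mol. Among the 87 steps counted for this class, the median shift is +5.3 kcal/mol, with eight of ten between +2.9 kcal/mol and +6.2 kcal/mol; this step is among those counted and lies inside that span. On a further step of the class, the class's rule gives its reaction energy at B3LYP-D3(BJ)/def2-TZVP as the one at B3LYP-D3(BJ)/def2-SVP plus 5.3 kcal/mol; the margin is 2.4 kcal/mol (how far the span above reaches from its median); it is the shift's spread that the margin measures: how near either level comes to the true value is another matter. On this step: 11.4 kcal/mol plus 5.3 kcal/mol gives 16.7 kcal/mol; at B3LYP-D3(BJ)/def2-TZVP the calculation gives 17.1 kcal/mol, 0.4 kcal/mol away, inside the margin.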